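The reactant `C[C@:2]12C[C@H:4]1C(=O)O2` is drawn as two fused rings that share the bond C2-C4. C2 bears a methyl group and the ring oxygen. C4 bears the hydrogen H4 and is joined to the carbonyl carbon. A methylene carbon bridges C2 and C4, and with them it makes a three-membered ring as drawn.

What must change to reach `C[C@H:2]1C[C+:4]=C([O-])O1`? C2-C4 breaks. C4-H4 breaks as well, and C2-H4 forms. The hydrogen thus moves from one end of the shared bond to the other. In the product C2 holds the methyl group, the ring oxygen and the former H4, while C4 is drawn with a positive formal charge and a double bond to the neighbouring carbon, whose outer oxygen, now singly bonded, is drawn with a negative formal charge. One five-membered ring is left.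

What shape does the saddle point take? The reacting atoms C2, H4 and C4 form a ring of three atoms there.

How high is the barrier for such a shift, and what does the step cost between its two minima? A convention comes before any energy: what follows is electronic energy at B3LYP-D3(BJ)/def2-SVP in the gas phase wherever nothing else is named, with each barrier counted from the minimum at the reactant end of the path. For the climb to the saddle point the optimised structures yield a barrier in electronic energy above the minimum at the reactant end of the path at B3LYP-D3(BJ)/def2-SVP in the gas phase that comes to 67.2 kcal/mol. Across the whole step the calculation finds a 50.9 kcal/mol reaction energy in electronic energy between the minima at the two ends of the path at B3LYP-D3(BJ)/def2-SVP in the gas phase.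

What does each other level give as a single point on these optimised structures? To begin, the dispersion correction is left out of the level's name. The result is a barrier in electronic energy above the minimum at the reactant end of the path at B3LYP/def2-SVP//B3LYP-D3(BJ)/def2-SVP in the gas phase that comes to 67.8 kcal/mol. As for the shift, set against B3LYP-D3(BJ)/def2-SVP, B3LYP/def2-SVP//B3LYP-D3(BJ)/def2-SVP moves the barrier, counted from the minimum at the reactant end of the path, by 0.6 kcal/mol, which counts as about the same, both in electronic energy in the gas phase. The step itself comes with a 51.5 kcal/mol reaction energy in electronic energy between the minima at the two ends of the path at B3LYP/def2-SVP//B3LYP-D3(BJ)/def2-SVP in the gas phase.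

Next comes a level with another name and another basis set. Here the saddle point stands at a barrier in electronic energy above the minimum at the reactant end of the path at M06-2X/def2-TZVP//B3LYP-D3(BJ)/def2-SVP in the gas phase that comes to 67.6 kcal/mol. In comparison, set against B3LYP-D3(BJ)/def2-SVP, M06-2X/def2-TZVP//B3LYP-D3(BJ)/def2-SVP moves the barrier, counted from the minimum at the reactant end of the path, by 0.4 kcal/mol, which counts as about the same, both in electronic energy in the gas phase. The two minima are separated by a 54.5 kcal/mol reaction energy in electronic energy between the minima at the two ends of the path at M06-2X/def2-TZVP//B3LYP-D3(BJ)/def2-SVP in the gas phase.

One level remains, and it shares that basis set. It returns a barrier in electronic energy above the minimum at the reactant end of the path at ωB97M-V/def2-TZVP//B3LYP-D3(BJ)/def2-SVP in the gas phase that comes to 65.0 kcal/mol. For the step as a whole it has a 50.9 kcal/mol reaction energy in electronic energy between the minima at the two ends of the path at ωB97M-V/def2-TZVP//B3LYP-D3(BJ)/def2-SVP in the gas phase. How does this barrier stand against the geometry's own level? Set against B3LYP-D3(BJ)/def2-SVP, ωB97M-V/def2-TZVP//B3LYP-D3(BJ)/def2-SVP lowers the barrier, counted from the minimum at the reactant end of the path, by 2.2 kcal/mol, both in electronic energy in the gas phase.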